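Begin with what is drawn, and with nothing else: `CC/[CH:1]=[N+:6](/C)[CH2-:8].C[C:7]#[C:9]C(F)(F)F>>CC[C@H:1]1[N:6](C)[CH2:8][C:7](C)=[C:9]1C(F)(F)F`. The forecaster thought first of the trifluoromethyl group on C9. It reasoned that this group would pull electron density out of the triple bond and leave the distal carbon C7 as the more electron-poor site for the first contact. The forecaster judged that the bare methylene end C8 would carry the larger share of the negative charge and would be the more open nucleophilic end. It expected C8-C7 to run ahead of C1-C9. The forecaster reasoned that the ethyl group on C1 and the trifluoromethyl group on C9 would push that second pair apart. So C1-C9 should stay noticeably longer than C8-C7 at the transition state. On the barrier, the forecaster pictured a highly reactive dipole meeting an alkyne activated by the trifluoromethyl group. It thought the methyl group on C7 and the disubstituted triple bond would raise the cost somewhat. It guessed a figure for the barrier from that balance. The forecaster argued that both forming bonds would still be long at the saddle and that the ring would be far from closed, so the transition state should lie on the early side.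

What, then, is certain before any number? As drawn, from left to right, this step is a 1,3-dipolar cycloaddition of an azomethine ylide to an alkyne. Partner A is `[CH2-:8]/[N+:6](C)=[CH:1]\CC`, which bears C1, N6 and C8, and partner B is `C[C:7]#[C:9]C(F)(F)F`, which bears C7 and C9. Two bonds form, C1-C9 and C8-C7. C1-N6 drops to a single bond, and the triple bond C9-C7 ends as the double bond of the ring. The product is a ring of five atoms: C1 with its ethyl group, N6 with its methyl group, C8 as a methylene, C7 with its methyl group and C9 with its trifluoromethyl group.

What has to be shown next is a true saddle. The calculation locates a transition state with a single imaginary frequency of 164i cm-1. How far apart are the reacting atoms there? Take the pair C1 and C9. The optimised structure has C1-C9 measuring 2.58 Å at the transition state. The forecast of 2.45 Å for C1-C9 proved 0.13 Å too short, which counts as a hit. Then the pair at the methylene end. The same structure has C8-C7 measuring 2.63 Å. The forecast of 2.15 Å for C8-C7 proved 0.48 Å too short. For scale, the product has C1-C9 measuring 1.52 Å at the product end of the path and C8-C7 measuring 1.51 Å. How is the motion through the saddle shared out between the two? C1-C9 makes up 40% of the stretching of the two forming bonds in the imaginary mode, and C8-C7 makes up 60% of the stretching of the two forming bonds in the imaginary mode.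

Which pairing of frontier orbitals is open to the partners? Partner A offers the HOMO of partner A at -4.1 eV at B3LYP-D3(BJ)/def2-SVP, and partner B offers the LUMO of partner B at 0.1 eV at B3LYP-D3(BJ)/def2-SVP. The gap from the HOMO of partner A to the LUMO of partner B at B3LYP-D3(BJ)/def2-SVP, 4.2 eV, is smaller than the gap from the HOMO of partner B to the LUMO of partner A at B3LYP-D3(BJ)/def2-SVP, 8.2 eV.

Any talk of cost needs a stated convention. The setting, unless another is named: electronic energy, ωB97M-V/def2-TZVP//B3LYP-D3(BJ)/def2-SVP, the gas phase, with a barrier measured from the complex of the two partners. What does each partner pay to take up its saddle geometry? The electronic distortion energy of partner A at B3LYP-D3(BJ)/def2-SVP in the gas phase, 4.4 kcal/mol, is smaller than that of partner B, 6.1 kcal/mol. And what do the two get from each other at that geometry? The calculation reports an electronic interaction energy of -17.2 kcal/mol between the two distorted partners at the transition state at B3LYP-D3(BJ)/def2-SVP in the gas phase. How high does the saddle stand in the end? The climb comes out as a barrier of 2.4 kcal/mol at ωB97M-V/def2-TZVP//B3LYP-D3(BJ)/def2-SVP in the gas phase, in electronic energy, above the complex of the two partners. The blind forecast of 10.0 kcal/mol for the barrier in electronic energy above the complex of the two partners at ωB97M-V/def2-TZVP//B3LYP-D3(BJ)/def2-SVP in the gas phase proved 7.6 kcal/mol too high. One further figure closes the path: the step delivers a reaction energy of -84.0 kcal/mol at ωB97M-V/def2-TZVP//B3LYP-D3(BJ)/def2-SVP in the gas phase, in electronic energy, between the minima at the two ends of the path.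

Electrons are the remaining question. By bond order is meant the Wiberg bond order in the IAO basis, by charge the IAO charge, at B3LYP-D3(BJ)/def2-SVP. How much charge has crossed between the partners at the saddle? Partner A has given up 0.17 e of charge at the transition state, and partner B has taken up 0.17 e of charge at the transition state. How much of each new bond exists there? The structure carries a C1-C9 bond order of 0.14 at the transition state and a C8-C7 bond order of 0.17. And the bonds already present? They stand at a C1-N6 bond order of 1.37, a C8-N6 bond order of 1.33 and a C9-C7 bond order of 2.58. Set against the whole path, C1-C9 has made 13% of its change in bond order, and C8-C7 has made 14% of its change in bond order. At the transition state, C8-C7 and C1-C9 are about equally far along, and the two forming bonds have made 14% of their change in bond order on average at the transition state. Now the look of the transition state as a whole. The blind forecast that the transition state would be early holds: the transition state is early.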